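In `Cl[C:10]1=[CH:6][CH:7]=[CH:3][CH2:11][CH2:1]1.Cl[C:9]#[CH:2]>>Cl[c:10]1[cH:6][cH:7][cH:3][cH:11][cH:1]1.Cl[CH:9]=[CH2:2]`, a chlorine stands on C10, the ring carbon next to the reacting carbon C1, and a second chlorine stands on C9, one of the two alkyne carbons, while C2 carries a hydrogen. The step drawn here, read from left to right, is a transfer of two hydrogens from a cyclohexadiene to an alkyne, drawn as one step. Partner A is `Cl[C:10]1=[CH:6][CH:7]=[CH:3][CH2:11][CH2:1]1`, which bears C1, C3, C6, C7, H1, C10, C11 and H11, and partner B is `[CH:2]#[C:9]Cl`, which bears C2 and C9. C1 and C11 are neighbouring methylene carbons of the ring, and each carries one of the hydrogens that move. The ring double bonds as drawn are C10-C6 and C7-C3. Two bonds form, H11-C2 and H1-C9, and two break, H11-C11 and C1-H1. H11 thus goes to the hydrogen-bearing alkyne carbon and H1 to the chlorine-bearing one. Do the two hydrogens move as a pair, or does one transfer run on its own? How far have the four bonds changed at the saddle point, and does the chlorine on C9 set H1-C9 apart from H11-C2?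

Here, by bond order is meant the Wiberg bond order in the IAO basis, by charge the IAO charge, at B3LYP-D3(BJ)/def2-SVP. The two bonds to be broken start with H11-C11 measuring 1.10 Å at the reactant end of the path and C1-H1 measuring 1.11 Å. The optimised saddle point has 1.53 Å for H11-C2 and 1.53 Å for H1-C9 and 1.25 Å for H11-C11 and 1.23 Å for C1-H1 at the transition state. In terms of bond order, the bond order of H11-C2 at the transition state, 0.30, and that of H1-C9, 0.28, are about the same, and the bond order of H11-C11 at the transition state, 0.62, and that of C1-H1, 0.64, are about the same. As for progress, the four forming and breaking bonds have made 32% of their change in bond order on average at the transition state, and the saddle point is early. Along the path H11-C2 and H1-C9 change together, and along the path H11-C11 and C1-H1 change together. The path runs in one stage, and the step has a synchronicity of 0.97 at the transition state.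

Which partner gives electrons at the saddle point? In the calculation, partner A has given up 0.13 e of charge at the transition state, and partner B has taken up 0.13 e of charge at the transition state. The questions that remain concern energy. Unless the sentence names something else, read every energy as electronic energy with zero-point energy at ωB97M-V/def2-TZVP on geometries from B3LYP-D3(BJ)/def2-SVP in the gas phase and every barrier as measured from the complex of the two partners. What does it cost to bring each partner into its shape at the saddle point? The electronic distortion energy of partner A at B3LYP-D3(BJ)/def2-SVP in the gas phase, 20.8 kcal/mol, is larger than that of partner B, 15.6 kcal/mol. Against this cost stands an electronic interaction energy of -14.6 kcal/mol between the two distorted partners at the transition state at B3LYP-D3(BJ)/def2-SVP in the gas phase. How high is the climb? The computed step requires a barrier that comes to 32.5 kcal/mol above the complex of the two partners, in electronic energy with zero-point energy at ωB97M-V/def2-TZVP//B3LYP-D3(BJ)/def2-SVP in the gas phase. Where does the step end? The path closes with a -55.5 kcal/mol reaction energy between the minima at the two ends of the path, in electronic energy with zero-point energy at ωB97M-V/def2-TZVP//B3LYP-D3(BJ)/def2-SVP in the gas phase.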